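I take the groups first, on this drawing: `COc1ccccc1N(C(=O)CCl)[C:1](c1ccccc1)=[CH2:8].C[C:7](C)C>>COc1ccccc1N(C(=O)CCl)[C:1](c1ccccc1)[CH2:8][C:7](C)(C)C`. C1 carries a phenyl ring and the nitrogen. That nitrogen also bears a chloroacetyl group and an ortho-methoxyphenyl ring. C8 is a methylene carbon, double-bonded to C1. C7 is the radical carbon of the tert-butyl radical, with three methyl groups on it.

As drawn, the step is an attack of a carbon radical on the unsubstituted end of a vinyl arene.

One bond forms: C8-C7. C8-C1 becomes single. In the product the unpaired electron sits on C1.

The forecaster reasoned that the new sigma bond should be much stronger than the pi bond lost. It reasoned that the phenyl ring and the nitrogen lone pair would stabilise the radical on C1. The forecaster expected an early transition state with a long forming C8-C7 bond. It thought the chloroacetyl group would leave the alkene mildly activated toward a nucleophilic radical. The forecaster judged that a twisted phenyl ring would give only part of its stabilisation at the saddle point. The forecaster argued that contact between the partners would be partly given up there, raising the barrier.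

Now the transition state. How long is the forming bond? The computed structure has C8-C7 measuring 2.35 Å at the saddle. The forecast of 2.32 Å for C8-C7 turned out 0.03 Å too short. Then the new bond itself: I read C8-C7 measuring 1.55 Å at the end of the path. The old double bond gets its own look. The computation finds C8-C1 at 1.33 Å at the reactant end of the path, C8-C1 measuring 1.35 Å at the transition state and C8-C1 measuring 1.49 Å at the product end.

Now the energy. Barriers start from the complex of the two partners, in gas-phase electronic energy. The origin of both geometries and energies is OrbMol v2 (a neural network potential).

How high is the climb? I get a barrier of 3.3 kcal/mol. The blind forecast of 6.5 kcal/mol for the barrier proved 3.2 kcal/mol too high. The step closes with a reaction energy of -30.4 kcal/mol between the two end minima. Only one starting arrangement and conformer of the partners was followed. The potential stands in for ωB97M-V/def2-TZVPD.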